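Read the drawing for what stands at the reacting atoms: `[CH:2]#[N+:4][CH2-:8].C[C:1](C)=[CH:6]C#N>>C[C:1]1(C)[CH2:8][N:4]=[CH:2][C@@H:6]1C#N`. As drawn, from left to right, this step is a 1,3-dipolar cycloaddition of a nitrile ylide to an alkene. On the left stand two molecules. The ylide `[CH:2]#[N+:4][CH2-:8]` has a hydrogen on C2, a formal plus charge on N4 and a methylene end, C8, with a formal minus charge. The alkene `C[C:1](C)=[CH:6]C#N` has two methyl groups on C1, and a hydrogen and a cyano group on C6. On the right stands one neutral molecule, `C[C:1]1(C)[CH2:8][N:4]=[CH:2][C@@H:6]1C#N`, a five-membered ring of C1, C8, N4, C2 and C6. Two bonds form: C2-C6 joins the ylide's carbon with the hydrogen to the carbon with the cyano group, and C8-C1 joins the methylene end to the carbon with the two methyl groups. C6-C1 drops to a single bond. The triple bond of the ylide appears as a carbon-nitrogen double bond in the ring. No pair of atoms bonded on the left is parted on the right. C6 is drawn as a stereocentre with one defined configuration. Reaction energies are differences between the separate, relaxed molecules of the two sides; the two levels differ in how the energy is computed, not in the structures: the geometries are those of B3LYP-D3(BJ)/def2-SVP; the comparison is of electronic energies in the gas phase. The reaction energy of this step is -66.2 kcal/mol at M06-2X/def2-TZVP, -69.9 kcal/mol at ωB97M-V/def2-TZVP: a shift of -3.7 kcal/mol. In this class, with 262 steps counted, the median shift is -3.8 kcal/mol, with eight of ten between -4.3 kcal/mol and -3.4 kcal/mol; this step, one of those counted, lies inside that span. For a further step of this class, the estimate of the reaction energy at ωB97M-V/def2-TZVP is the value at M06-2X/def2-TZVP less 3.8 kcal/mol, give or take 0.5 kcal/mol (how far that span reaches from its median); that margin is on the change of level alone. For this step the rule yields -66.2 kcal/mol less 3.8 kcal/mol, that is -70.0 kcal/mol, where ωB97M-V/def2-TZVP gives -69.9 kcal/mol, 0.1 kcal/mol away, inside the margin.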